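Start with what you can read off the drawing. In `CC[C:7]#[N+:6][O-:4]` the carbon end, C7, carries an ethyl group, the oxygen end, O4, carries nothing, and N6 links the two. In `CS(=O)(=O)[C:3](C)=[CH2:1]` the methylene end, C1, is bare, while C3 carries both a methyl group and a methanesulfonyl group. Call C3 the substituted carbon, and the two paths name themselves.

How can these partners join? Each end of the first molecule must find one end of the double bond, so you have two bonds to make on either path. On the substituted carbon at carbon path, drawn as `CC[C:7]#[N+:6][O-:4].CS(=O)(=O)[C:3](C)=[CH2:1]>>CC[C:7]1=[N:6][O:4][CH2:1][C@:3]1(C)S(C)(=O)=O`, C7-C3 forms and O4-C1 forms. The substituted carbon at oxygen path leads to `CC[C:7]1=[N:6][O:4][C@@:3](C)(S(C)(=O)=O)[CH2:1]1`, and there C7-C1 forms and O4-C3 forms. In either case C3-C1 drops to a single bond, C7-N6 drops from a triple to a double bond, and the product holds a ring of five atoms.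

What would you expect from the structures alone? The forecaster reasoned that joining C7 to C3 would press the ethyl group against the methyl and methanesulfonyl groups at once. The forecaster argued that pairing O4 with C3 would avoid this. The forecaster thought that the methanesulfonyl group would make C1 the electrophilic position, and mistook C7 for the nucleophilic end, which in a nitrile oxide is the oxygen. The forecaster expected that the substituted carbon at oxygen path would have the lower barrier.

For the energies, here the level is ωB97M-V/def2-TZVP//B3LYP-D3(BJ)/def2-SVP in the gas phase, energies are told in electronic energy and a barrier is measured from the separated molecules, save where something else is named. The blind forecast that the substituted carbon at oxygen path would have the lower barrier does not hold: the barrier in electronic energy above the separated molecules at ωB97M-V/def2-TZVP//B3LYP-D3(BJ)/def2-SVP in the gas phase on the substituted carbon at carbon path, 9.7 kcal/mol, and that on the substituted carbon at oxygen path, 10.1 kcal/mol, are about the same.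

Now walk to the transition states, where the reacting atoms form a ring of five atoms on each path. To follow the new bonds you need one convention: by bond order is meant the Wiberg bond order in the IAO basis, at B3LYP-D3(BJ)/def2-SVP. How far have the new bonds come when the pair joins substituted carbon to carbon? C7-C3 has made 31% of its change in bond order at the transition state of the substituted carbon at carbon path, and O4-C1 has made 33% of its change in bond order. O4-C1 and C7-C3 are about equally far along at the transition state of the substituted carbon at carbon path. And with the ends paired the other way? C7-C1 has made 32% of its change in bond order at the transition state of the substituted carbon at oxygen path, and O4-C3 has made 20% of its change in bond order.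

What can you say when you set the two barriers side by side? The barrier in electronic energy above the separated molecules at ωB97M-V/def2-TZVP//B3LYP-D3(BJ)/def2-SVP in the gas phase of the substituted carbon at oxygen path and that of the substituted carbon at carbon path lie 0.4 kcal/mol apart, which counts as about the same. The substituted carbon at carbon path and the substituted carbon at oxygen path lie too close to name a winner.

Next, compare the two saddle points one question at a time. For the forming bonds, the mean share of their change in bond order that the two forming bonds have made at the transition state of the substituted carbon at carbon path, 32%, is larger than that at the transition state of the substituted carbon at oxygen path, 26%. How evenly do the two bonds move? The synchronicity at the transition state of the substituted carbon at carbon path, 0.97, is larger than that at the transition state of the substituted carbon at oxygen path, 0.78. Where do the saddle points lie along the path? The transition state is early in both paths.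

And what of the two products? The reaction energy in electronic energy between the separate, relaxed molecules of the two sides at ωB97M-V/def2-TZVP//B3LYP-D3(BJ)/def2-SVP in the gas phase on the substituted carbon at carbon path, -49.9 kcal/mol, is higher than that on the substituted carbon at oxygen path, -52.6 kcal/mol.

Last comes the level of the geometries, where the barrier in electronic energy above the separated molecules at B3LYP-D3(BJ)/def2-SVP in the gas phase on the substituted carbon at carbon path, 2.4 kcal/mol, is lower than that on the substituted carbon at oxygen path, 4.2 kcal/mol.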